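What can be trusted before any calculation is the drawing: `CO/[CH:9]=[CH:7]/CCC/[CH:5]=[C:6](\Cl)[CH:1]=[CH2:4]>>CO[C@H:9]1[CH2:4][CH:1]=[C:6](Cl)[C@@H:5]2CCC[C@@H:7]21`. C9 carries a methoxy group, C6 carries a chlorine, and a chain of three methylene groups ties C5 to C7. C4 is a bare methylene end. Two bonds must be made: C4-C9 and C5-C7 form. C1-C6 rises to a double bond, and C4-C1, C6-C5 and C9-C7 each drop to a single bond. The product as drawn holds a six-membered ring fused to a five-membered ring. The step drawn here, read from left to right, is an intramolecular Diels-Alder reaction.

How high is the barrier of this step, and what has to be specified before that height means anything? Which kind of energy is being quoted? Which level, and which medium?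

A convention comes first: unless the sentence names something else, read every energy as electronic energy at ωB97M-V/def2-TZVP on geometries from B3LYP-D3(BJ)/def2-SVP in the gas phase and every barrier as measured from the reactant at its lowest located minimum. On that footing the saddle point stands at a 33.4 kcal/mol barrier above the reactant at its lowest located minimum, in electronic energy at ωB97M-V/def2-TZVP//B3LYP-D3(BJ)/def2-SVP in the gas phase.

What happens once vibrations enter? With zero-point energy included, the calculation gives a 33.6 kcal/mol barrier above the reactant at its lowest located minimum, in electronic energy with zero-point energy at ωB97M-V/def2-TZVP//B3LYP-D3(BJ)/def2-SVP in the gas phase. At B3LYP-D3(BJ)/def2-SVP in the gas phase, electronic energy with zero-point energy in place of electronic energy moves the barrier, counted from the reactant at its lowest located minimum, by 0.2 kcal/mol: the two values count as about the same.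

The enthalpy of activation is the difference in enthalpy between the saddle point and the reactant. For this step it comes out as a 32.5 kcal/mol barrier above the reactant at its lowest located minimum, in enthalpy at ωB97M-V/def2-TZVP//B3LYP-D3(BJ)/def2-SVP in the gas phase. At B3LYP-D3(BJ)/def2-SVP in the gas phase, enthalpy in place of electronic energy moves the barrier, counted from the reactant at its lowest located minimum, by 0.9 kcal/mol: the two values count as about the same.

And free energy? The harmonic treatment brings a 36.7 kcal/mol barrier above the reactant at its lowest located minimum, in free energy (harmonic, 1 atm) at ωB97M-V/def2-TZVP//B3LYP-D3(BJ)/def2-SVP in the gas phase. At B3LYP-D3(BJ)/def2-SVP in the gas phase, free energy (harmonic, 1 atm) in place of electronic energy raises the barrier, counted from the reactant at its lowest located minimum, by 3.3 kcal/mol.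

Does the handling of the low modes matter? Treated after Grimme, they yield a 35.4 kcal/mol barrier above the reactant at its lowest located minimum, in free energy (low modes after Grimme, 1 atm) at ωB97M-V/def2-TZVP//B3LYP-D3(BJ)/def2-SVP in the gas phase. At B3LYP-D3(BJ)/def2-SVP in the gas phase, free energy (low modes after Grimme, 1 atm) in place of electronic energy raises the barrier, counted from the reactant at its lowest located minimum, by 2.0 kcal/mol.

The standard state remains to be checked. The harmonic figure for the other standard state is a 36.7 kcal/mol barrier above the reactant at its lowest located minimum, in free energy (harmonic, 1 M) at ωB97M-V/def2-TZVP//B3LYP-D3(BJ)/def2-SVP in the gas phase. The low-mode figure for it is a 35.4 kcal/mol barrier above the reactant at its lowest located minimum, in free energy (low modes after Grimme, 1 M) at ωB97M-V/def2-TZVP//B3LYP-D3(BJ)/def2-SVP in the gas phase.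

Now the level of theory, with the structures held fixed: the barrier in electronic energy above the reactant at its lowest located minimum in the gas phase, always with the saddle point and the minima on both sides as optimised at B3LYP-D3(BJ)/def2-SVP, comes to 28.9 kcal/mol at B3LYP-D3(BJ)/def2-SVP, 31.7 kcal/mol at M06-2X/6-311+G(d,p), 30.3 kcal/mol at M06-2X/6-31G(d), 28.5 kcal/mol at PBE0-D3(BJ)/def2-TZVP and 33.4 kcal/mol at ωB97M-V/def2-TZVP. What does each change amount to against the level of the geometries? Going from B3LYP-D3(BJ)/def2-SVP to M06-2X/6-311+G(d,p)//B3LYP-D3(BJ)/def2-SVP, in electronic energy in the gas phase, raises the barrier, counted from the reactant at its lowest located minimum, by 2.8 kcal/mol. Going from B3LYP-D3(BJ)/def2-SVP to M06-2X/6-31G(d)//B3LYP-D3(BJ)/def2-SVP, in electronic energy in the gas phase, raises the barrier, counted from the reactant at its lowest located minimum, by 1.4 kcal/mol. Going from B3LYP-D3(BJ)/def2-SVP to PBE0-D3(BJ)/def2-TZVP//B3LYP-D3(BJ)/def2-SVP, in electronic energy in the gas phase, moves the barrier, counted from the reactant at its lowest located minimum, by 0.4 kcal/mol: the two values count as about the same.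

What of a surrounding medium? Going from the gas phase to a conductor-like polarizable continuum model of acetonitrile at B3LYP-D3(BJ)/def2-SVP, in electronic energy, moves the barrier, counted from the reactant at its lowest located minimum, by 0.1 kcal/mol: the two values count as about the same. Going from the gas phase to the SMD (solvation model based on density) continuum model of acetonitrile at B3LYP-D3(BJ)/def2-SVP, in electronic energy, moves the barrier, counted from the reactant at its lowest located minimum, by 0.4 kcal/mol: the two values count as about the same. Next, the other solvent. Going from the gas phase to a conductor-like polarizable continuum model of toluene at B3LYP-D3(BJ)/def2-SVP, in electronic energy, moves the barrier, counted from the reactant at its lowest located minimum, by 0.0 kcal/mol: the two values count as about the same. Going from the gas phase to the SMD (solvation model based on density) continuum model of toluene at B3LYP-D3(BJ)/def2-SVP, in electronic energy, moves the barrier, counted from the reactant at its lowest located minimum, by 0.1 kcal/mol: the two values count as about the same.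

Where does the step lead? The path shows a reaction energy of -26.7 kcal/mol between the minima at the two ends of the path, in electronic energy at B3LYP-D3(BJ)/def2-SVP in the gas phase. It also shows a reaction energy of -30.7 kcal/mol between the minima at the two ends of the path, in electronic energy at ωB97M-V/def2-TZVP//B3LYP-D3(BJ)/def2-SVP in the gas phase.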